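Exam question: for the step `FC(F)(F)[C:1](=[CH2:2])[CH-:8][N+:6]#[C:4]C1CCC1>>FC(F)(F)[C:1]1=[CH:8][N:6]=[C:4](C2CCC2)[CH2:2]1`, trace the path from the reactant end to the product end, and state where the transition state lies and how high the barrier stands.

At the reactant end of the path stands `[CH2:2]=[C:1]([CH-:8][N+:6]#[C:4]C1CCC1)C(F)(F)F`, an open chain with a methylene group at one terminus and a cyclobutyl group at the other. Read along the chain, the methylene carbon C2 is double-bonded to C1. C1 carries the trifluoromethyl group and is joined by a single bond to C8. C8 bears one hydrogen and the formal negative charge, and it is joined to N6, which bears the formal positive charge. N6 is triple-bonded to C4, and C4 carries the cyclobutyl group. The two carbons C2 and C4 are the ends of this chain, and no bond joins them here.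

The product `FC(F)(F)[C:1]1=[CH:8][N:6]=[C:4](C2CCC2)[CH2:2]1` holds a five-membered ring with one nitrogen atom in it. Its ring runs from C1 through C8, N6, C4 and C2 back to C1, and neither formal charge remains. The trifluoromethyl group stays on C1 and the cyclobutyl group stays on C4. One bond forms, and it is C4-C2, the new bond that closes the ring. In the drawings, C1-C2 drops to a single bond and C8-C1 rises to a double bond. C4-N6 is triple in the reactant and double in the product.

The step drawn here, read from left to right, is a 1,5-electrocyclisation of a C-vinyl nitrile ylide. The path runs in one stage.

Two conventions apply from here on. Here energies are given in electronic energy at B3LYP-D3(BJ)/def2-SVP in the gas phase and a barrier is counted from the minimum at the reactant end of the path, unless something else is named. Likewise, by bond order is meant the Wiberg bond order in the IAO basis.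

How high is the barrier to joining C2 and C4? The calculation gives a barrier that comes to 12.6 kcal/mol above the minimum at the reactant end of the path, in electronic energy at B3LYP-D3(BJ)/def2-SVP in the gas phase. Beside it stands a barrier that comes to 10.1 kcal/mol above the minimum at the reactant end of the path, in electronic energy at ωB97M-V/def2-TZVP//B3LYP-D3(BJ)/def2-SVP in the gas phase.

Where does the transition state lie? The transition state lies at 36% of the stretch of the path in which the bonds change. Early or late is judged here by the bond order: the forming bond has come 25% of its way at the transition state (early under 40%, late over 60%), which makes it early; the place on the way, in per cent of the stretch, is a second measure.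

The atoms to look at now are C4 and C2. In the calculation, at 50% of the stretch of the path in which the bonds change, the electronic energy at B3LYP-D3(BJ)/def2-SVP in the gas phase is 10.3 kcal/mol above the minimum at the reactant end of the path, with C4-C2 at 2.26 Å (bond order 0.51). C4-C2 reaches half of its change at 53% of the stretch of the path in which the bonds change.

Then C4-C2 is the bond to read again. In the computed path, at 100% of the stretch of the path in which the bonds change, the electronic energy at B3LYP-D3(BJ)/def2-SVP in the gas phase is 27.3 kcal/mol below the minimum at the reactant end of the path, with C4-C2 at 1.66 Å (bond order 0.96). From the point at 100% of that stretch the energy has 15.4 kcal/mol yet to fall to the minimum at the product end of the path. The calculation finds a -42.7 kcal/mol reaction energy between the minima at the two ends of the path, in electronic energy at B3LYP-D3(BJ)/def2-SVP in the gas phase. B3LYP-D3(BJ)/def2-SVP puts this step's reaction energy too high: on the same geometries ωB97M-V/def2-TZVP gives -51.4 kcal/mol.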